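For the step `CC[C:2]([CH:8]=[CH2:7])=[CH2:1].c1coc(C[CH:3]=[O:5])c1>>CC[C:2]1=[CH:8][CH2:7][O:5][C@@H:3](Cc2ccco2)[CH2:1]1`, how high is the barrier, how long are the two forming bonds at the transition state, and where on the path does that transition state lie?

The forecaster reasoned that the ethyl group on C2 would make C1 the more nucleophilic end of the four-carbon unit. The step drawn here, read from left to right, is a hetero-Diels-Alder reaction of a diene with a heterodienophile. Partner A is `[CH2:7]=[CH:8][C:2](=[CH2:1])CC`, which bears C1, C2, C7 and C8, and partner B is `[O:5]=[CH:3]Cc1ccco1`, which bears C3 and O5.

The structures as drawn settle the connectivity. C2 bears the ethyl group, and C3 bears a methylene that links it to a furan ring. Two bonds form, C1-C3 and C7-O5, and they close a six-membered ring of C1, C2, C8, C7, O5 and C3. In that ring C2-C8 rises to a double bond, while C1-C2, C8-C7 and C3-O5 each drop to a single bond.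

The forecaster judged C3 to be the electrophilic end of the carbonyl group. It reasoned that C1-C3 should be the bond most advanced at the saddle point and that C7-O5 should trail. The forecaster expected C1-C3 to be already well formed at that point. It expected C7-O5 to be noticeably the longer of the two, since the carbon-oxygen bond should be the weaker one and should form later. The forecaster reasoned that a carbonyl group with no Lewis acid on its oxygen would be a weak partner. It concluded that the thermal barrier should stand above that of an all-carbon case with an activated alkene. The forecaster judged the degree of bond formation to be intermediate and pictured a central transition state.

The calculation locates the endo transition state, in which the reacting atoms form a ring of six atoms, with a single imaginary frequency of 528i cm-1. The path has a single stage. The motion across the saddle point is shared between the new bonds: C1-C3 makes up 62% of the stretching of the two forming bonds in the imaginary mode, and C7-O5 makes up 38% of the stretching of the two forming bonds in the imaginary mode.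

Turning to the carbon-carbon bond, the optimised structure has C1-C3 at 2.04 Å at the transition state, against C1-C3 at 1.53 Å at the product end of the path. The blind forecast of 2.02 Å for C1-C3 at the transition state turned out 0.02 Å too short, which counts as a hit.

For the carbon-oxygen bond, the same structure carries C7-O5 at 2.06 Å, against C7-O5 at 1.41 Å at the product end of the path. The blind forecast of 2.35 Å for C7-O5 at the transition state turned out 0.29 Å too long.

For the energies, here the level is ωB97M-V/def2-TZVP//B3LYP-D3(BJ)/def2-SVP in the gas phase, energies are told in electronic energy and a barrier is measured from the separated molecules, save where something else is named. Across the step as a whole, the calculation arrives at a -30.3 kcal/mol reaction energy at ωB97M-V/def2-TZVP//B3LYP-D3(BJ)/def2-SVP in the gas phase, in electronic energy, between the separate, relaxed molecules of the two sides. In the calculation the climb comes out as a barrier of 22.6 kcal/mol at ωB97M-V/def2-TZVP//B3LYP-D3(BJ)/def2-SVP in the gas phase, in electronic energy, above the separated molecules. The blind forecast of 28.0 kcal/mol for the barrier in electronic energy above the separated molecules at ωB97M-V/def2-TZVP//B3LYP-D3(BJ)/def2-SVP in the gas phase turned out 5.4 kcal/mol too high.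

The frontier orbitals of the two molecules can now be set side by side. Partner A has the HOMO of partner A at -6.4 eV at B3LYP-D3(BJ)/def2-SVP and the LUMO of partner A at -0.8 eV at B3LYP-D3(BJ)/def2-SVP. Partner B has the HOMO of partner B at -6.3 eV at B3LYP-D3(BJ)/def2-SVP and the LUMO of partner B at -1.0 eV at B3LYP-D3(BJ)/def2-SVP. The gap from the HOMO of partner A to the LUMO of partner B at B3LYP-D3(BJ)/def2-SVP, 5.4 eV, and the gap from the HOMO of partner B to the LUMO of partner A at B3LYP-D3(BJ)/def2-SVP, 5.5 eV, are about the same.

The charges are IAO charges and the bond orders are of Wiberg's kind, in the IAO basis, at B3LYP-D3(BJ)/def2-SVP. Charge moves between the molecules on the way to the saddle point: partner A has given up 0.21 e of charge at the transition state, and partner B has taken up 0.21 e of charge at the transition state. Atom by atom, the computed path takes the oxygen from O5 with a charge of -0.38 e at the reactant end of the path to O5 with a charge of -0.46 e at the transition state. The carbonyl carbon goes from C3 with a charge of 0.28 e at the reactant end of the path to C3 with a charge of 0.17 e at the transition state, and the diene terminus goes from C7 with a charge of -0.28 e at the reactant end of the path to C7 with a charge of -0.13 e at the transition state.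

The bonds themselves come next. The new ones carry a C1-C3 bond order of 0.47 and a C7-O5 bond order of 0.33. Among the bonds already present, the saddle point has a C2-C8 bond order of 1.37, a C1-C2 bond order of 1.39 and a C8-C7 bond order of 1.51. The carbonyl bond stands at a C3-O5 bond order of 1.45.

How far have the two new bonds come? C1-C3 has covered 47% of the way to its product bond order, and C7-O5 has covered 34% of the way to its product bond order. The two forming bonds have made 40% of their change in bond order on average. On the question of where the saddle point lies, the blind forecast that the transition state would be central holds: the saddle point is central.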